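`[Pd+:2](<-[P:4](C(C)(C)C)(C(C)(C)C)C)([c:5]1[nH]nc(C(C)C)c1-c1nc(Nc2ccc(N3C[C@H](C)NCC3)cn2)ncc1)<-[OH:3][B-:1](O)(O)[c:6]1ccc(F)cc1`

Next to the metal, Pd2 holds three groups: a phosphine through P4, a pyrazole ring through its carbon C5, and a hydroxyl group through O3, and that same oxygen also sits on boron B1. The step is drawn here: `[Pd+:2](<-[P:4](C(C)(C)C)(C(C)(C)C)C)([c:5]1[nH]nc(C(C)C)c1-c1nc(Nc2ccc(N3C[C@H](C)NCC3)cn2)ncc1)<-[OH:3][B-:1](O)(O)[c:6]1ccc(F)cc1>>[Pd:2]([c:5]1[nH]nc(c1-c1nc(ncc1)Nc1ccc(cn1)N1CCN[C@H](C1)C)C(C)C)([c:6]1ccc(cc1)F)(<-[OH:3][B:1](O)O)<-[P:4](C)(C(C)(C)C)C(C)(C)C`. The phosphine is di-tert-butylmethylphosphine, bound through P4. The pyrazole ring carries an isopropyl group and, on the carbon beside C5, a pyrimidine ring, whose amino link leads on to a pyridine ring with a methylpiperazine attached. B1 holds O3, two further hydroxyl groups and C6 of a para-fluorophenyl ring, and this ring is the group that moves. The step is an aryl transfer from boron to palladium (a transmetalation). The drawing puts a positive charge on Pd2 and a negative charge on B1, and neither charge appears in the end structure. Both energies and geometries were obtained with OrbMol v2, which is a neural network potential.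

The drawing leaves several matters open. Where does C6 stand as the step opens? C6 already touches Pd2 at the start, though the drawing shows no bond between the two. How does the contact between metal and ring carbon develop along the path? Pd2-C6 runs from 2.42 Å in the first minimum to 2.15 Å at the saddle and to 2.03 Å in the second minimum. How far has the ring left boron by the saddle point? In the first minimum C6-B1 is 1.64 Å, at the transition state 2.05 Å. Taken over the whole step, the bond Pd2-C6 is completed, and C6-B1 is lost. How do the groups around the metal arrange themselves? At the transition state C6 stands opposite P4, and O3 opposite C5. The potential aims to copy ωB97M-V/def2-TZVPD.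

What happens to the angle between the two carbons on the metal? In the first minimum the angle C5-Pd2-C6 is 104°, at the transition state 88°, in the second minimum 82°. What becomes of the bonds that stay on Pd2? At the transition state Pd2-C5 measures 1.98 Å; it is 1.96 Å in the first minimum and 1.97 Å in the second minimum, and at the transition state Pd2-P4 stands at 2.34 Å; it is 2.27 Å in the first minimum and 2.42 Å in the second minimum. What becomes of the link between oxygen and boron? At the saddle point B1-O3 is 1.46 Å; it is 1.54 Å in the first minimum and 1.40 Å in the second minimum.

Last come the energies. Gas-phase electronic energy is meant, measured from the first minimum. The path from the starting structure takes a climb of 13.7 kcal/mol to the saddle point. The path was traced from one starting conformer. The second minimum sits 2.5 kcal/mol above the first, which leaves a return barrier of 11.2 kcal/mol. Just this step of the cycle was computed.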